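At the reactant end of the path stand two partners, and the reaction joins them into one molecule: `N/N=[N:7]\[C-:8]=[NH2+:5].[CH4:6]>>N/N=[N:7]\[CH:8]([NH2:5])[CH3:6]`. What does each partner bring? One partner is a chain of three nitrogen atoms ending at N7, and N7 is bonded to C8. C8 is drawn with a formal minus sign and a double bond to N5, while N5 is drawn with a formal plus sign and two hydrogens. The other partner is methane, with C6 as its carbon and H6 as one of its four hydrogens.

What has to change between the two drawn ends? In the drawn product C8 has four neighbours: N7, N5, the former H6 and C6. N5 has become an amino group and C6 a methyl group. Two bonds form, C8-H6 and C8-C6, and one breaks, C6-H6. The double bond C8-N5 drops to a single bond. The chain of three nitrogens keeps its drawn form. The transition state has a three-membered ring of C8, C6 and H6, and C8-N5 lies outside that ring.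

Where do these three atoms stand at the start of the stretch in which the bonds change, and what is the energy there? What follows is electronic energy at B3LYP-D3(BJ)/def2-SVP in the gas phase wherever nothing else is named, with each barrier counted from the complex of the two partners. The bond orders are of Wiberg's kind, in the IAO basis. The atoms to watch are C8, H6 and C6: 1% into the stretch of the path in which the bonds change, the electronic energy at B3LYP-D3(BJ)/def2-SVP in the gas phase stands at 13.6 kcal/mol above the complex of the two partners; C8-H6 is 1.98 Å long (bond order 0.05), C8-C6 is 2.74 Å long (0.04), C6-H6 is 1.09 Å long (0.92).

How high is the top of the climb? The climb comes out as a 41.0 kcal/mol barrier in electronic energy above the complex of the two partners at B3LYP-D3(BJ)/def2-SVP in the gas phase. Beside it stands a 46.3 kcal/mol barrier in electronic energy above the complex of the two partners at ωB97M-V/def2-TZVP//B3LYP-D3(BJ)/def2-SVP in the gas phase.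

Where on the path does the transition state lie? The transition state lies at 61% of the stretch of the path in which the bonds change. Judged by how far the bond changes have come, the transition state is late.

What do the atoms of the ring look like at that point? The three sides of the ring are the things to look at: 61% into the stretch of the path in which the bonds change, the electronic energy at B3LYP-D3(BJ)/def2-SVP in the gas phase stands at 41.0 kcal/mol above the complex of the two partners; C8-H6 is 1.18 Å long (bond order 0.66), C8-C6 is 2.25 Å long (0.47), C6-H6 is 1.49 Å long (0.27).

Do the three bonds change together or one after the other? The stretch itself gives a mark for each of them: C6-H6 is half changed at 53% of the stretch of the path in which the bonds change; C8-H6 is half changed at 54% of that stretch; C8-C6 is half changed at 63% of that stretch. Now set the two bonds to H6 against the bond between the two heavy atoms. C8-H6 is further along than C8-C6 at the transition state, and at the transition state, C6-H6 is further along than C8-C6.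

How many stages does the path have? The path has a single stage.

What stands on the far side of the transition state? C8, C6 and H6 stay in view. 94% into the stretch of the path in which the bonds change, the electronic energy at B3LYP-D3(BJ)/def2-SVP in the gas phase stands at 9.3 kcal/mol above the complex of the two partners; C8-H6 is 1.10 Å long (bond order 0.92), C8-C6 is 2.06 Å long (0.81), C6-H6 is 2.24 Å long (0.00). At 94% of that stretch the path is not yet at its end: the energy there lies 44.0 kcal/mol above the minimum at the product end of the path. The calculation finds a reaction energy in electronic energy between the minima at the two ends of the path at B3LYP-D3(BJ)/def2-SVP in the gas phase that comes to -34.7 kcal/mol.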